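In `CC(=O)[C:6]#[N+:3][N-:1]C.CS[C:9]#[CH:5]>>CS[c:9]1[c:6](C(C)=O)[n:3][n:1](C)[cH:5]1`, an acetyl group sits on C6 and a methyl group on N1, with N3 between them, while a methylthio group sits on C9 and a hydrogen on C5. The new bonds are C6-C9 and N1-C5. The product holds a five-membered ring with its two nitrogens adjacent. Around that ring the atoms run C9, C6, N3, N1, C5 and back to C9. As drawn, from left to right, this step is a 1,3-dipolar cycloaddition of a nitrile imine to an alkyne.

From the structures one would expect the acetyl group to pull electron density out of the dipole and to lower its empty orbital. The sulfur lone pair should raise the filled orbital of the alkyne. The forecaster reasoned that nitrile imines are reactive and pay a small distortion cost. The forecaster judged the alkyne a good partner, so the addition should come easily. For the other end of the step, the forecaster argued that pi bonds become sigma bonds and that a high-energy dipole is consumed. It reasoned that the new ring should gain stabilization beyond what an alkene partner would give. The reaction energy should therefore be negative.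

Now the calculation. Unless something else is named, an energy here is an electronic energy at ωB97M-V/def2-TZVP on geometries from B3LYP-D3(BJ)/def2-SVP in the gas phase and a barrier is counted from the separated molecules. The climb to the saddle point comes out as a 7.8 kcal/mol barrier above the separated molecules, in electronic energy at ωB97M-V/def2-TZVP//B3LYP-D3(BJ)/def2-SVP in the gas phase. The blind forecast of 9.0 kcal/mol for the barrier in electronic energy above the separated molecules at ωB97M-V/def2-TZVP//B3LYP-D3(BJ)/def2-SVP in the gas phase turned out 1.2 kcal/mol too high, which counts as a hit.

The same saddle point can be quoted in other kinds of energy. Zero-point energy brings an 8.4 kcal/mol barrier above the separated molecules, in electronic energy with zero-point energy at ωB97M-V/def2-TZVP//B3LYP-D3(BJ)/def2-SVP in the gas phase. Going from electronic energy to electronic energy with zero-point energy at B3LYP-D3(BJ)/def2-SVP in the gas phase moves the barrier, counted from the separated molecules, by 0.6 kcal/mol: the two values count as about the same. The next quantity is the heat taken up at constant pressure in passing from the reactants to the saddle point. For this step the calculation has an 8.1 kcal/mol barrier above the separated molecules, in enthalpy at ωB97M-V/def2-TZVP//B3LYP-D3(BJ)/def2-SVP in the gas phase. Going from electronic energy to enthalpy at B3LYP-D3(BJ)/def2-SVP in the gas phase moves the barrier, counted from the separated molecules, by 0.3 kcal/mol: the two values count as about the same. The step to free energy comes next, with a 21.0 kcal/mol barrier above the separated molecules, in free energy (harmonic, 1 atm) at ωB97M-V/def2-TZVP//B3LYP-D3(BJ)/def2-SVP in the gas phase. Going from electronic energy to free energy (harmonic, 1 atm) at B3LYP-D3(BJ)/def2-SVP in the gas phase raises the barrier, counted from the separated molecules, by 13.2 kcal/mol. The treatment of the low modes is a further choice, and it gives a 21.5 kcal/mol barrier above the separated molecules, in free energy (low modes after Grimme, 1 atm) at ωB97M-V/def2-TZVP//B3LYP-D3(BJ)/def2-SVP in the gas phase. The standard state comes last: a 19.1 kcal/mol barrier above the separated molecules, in free energy (harmonic, 1 M) at ωB97M-V/def2-TZVP//B3LYP-D3(BJ)/def2-SVP in the gas phase stands beside a 19.6 kcal/mol barrier above the separated molecules, in free energy (low modes after Grimme, 1 M) at ωB97M-V/def2-TZVP//B3LYP-D3(BJ)/def2-SVP in the gas phase.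

The same geometries can also be taken to other levels. Level after level on the same structures (the saddle point and the minima on both sides, from B3LYP-D3(BJ)/def2-SVP), the barrier in electronic energy above the separated molecules in the gas phase reads 4.5 kcal/mol at B3LYP-D3(BJ)/def2-SVP, 9.9 kcal/mol at B3LYP/6-31G(d), 8.3 kcal/mol at M06-2X/6-311+G(d,p), 6.7 kcal/mol at M06-2X/6-31G(d) and 7.8 kcal/mol at ωB97M-V/def2-TZVP. The comparisons that remain all start from the level of the geometries. With B3LYP-D3(BJ)/def2-SVP as the reference, B3LYP/6-31G(d)//B3LYP-D3(BJ)/def2-SVP gives a barrier, counted from the separated molecules, that is 5.4 kcal/mol higher, in electronic energy in the gas phase. In the same comparison, with B3LYP-D3(BJ)/def2-SVP as the reference, M06-2X/6-311+G(d,p)//B3LYP-D3(BJ)/def2-SVP gives a barrier, counted from the separated molecules, that is 3.8 kcal/mol higher, in electronic energy in the gas phase. Likewise, with B3LYP-D3(BJ)/def2-SVP as the reference, M06-2X/6-31G(d)//B3LYP-D3(BJ)/def2-SVP gives a barrier, counted from the separated molecules, that is 2.2 kcal/mol higher, in electronic energy in the gas phase.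

The step leads to `CSc1cn(C)nc1C(C)=O`. The path ends with a -110.7 kcal/mol reaction energy between the minima at the two ends of the path, in electronic energy at ωB97M-V/def2-TZVP//B3LYP-D3(BJ)/def2-SVP in the gas phase. The same path has a -107.9 kcal/mol reaction energy between the minima at the two ends of the path, in electronic energy at B3LYP-D3(BJ)/def2-SVP in the gas phase. The step also has a -114.5 kcal/mol reaction energy between the separate, relaxed molecules of the two sides, in electronic energy at ωB97M-V/def2-TZVP//B3LYP-D3(BJ)/def2-SVP in the gas phase. The blind forecast of -82.0 kcal/mol for the reaction energy in electronic energy between the separate, relaxed molecules of the two sides at ωB97M-V/def2-TZVP//B3LYP-D3(BJ)/def2-SVP in the gas phase turned out 32.5 kcal/mol too high.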